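`CC(=O)[CH:9]=[N+:8]=[N-:2].C[C:4]#[C:7]c1ccco1`

Two bonds have to be made here, C9-C7 and N2-C4, and the job as drawn is `CC(=O)[CH:9]=[N+:8]=[N-:2].C[C:4]#[C:7]c1ccco1>>CC(=O)[C@H:9]1[N:8]=[N:2][C:4](C)=[C:7]1c1ccco1`. No atom leaves either partner: everything in the two starting materials ends up in the one product. Take the partners one at a time. The diazo compound `CC(=O)[CH:9]=[N+:8]=[N-:2]` has a chain of three atoms, C9, N8 and N2. C9 bears one hydrogen and the acetyl group, N8 carries the formal positive charge, and N2, at the end of the chain, carries the formal negative charge. The alkyne `C[C:4]#[C:7]c1ccco1` has its triple bond between C4 and C7. C4 bears a methyl group and C7 bears the furan ring, and neither carbon has a hydrogen on it.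

The pairing is set by the drawing: C9 joins the carbon with the furan ring, and N2 joins the carbon with the methyl group. The product `CC(=O)[C@H:9]1[N:8]=[N:2][C:4](C)=[C:7]1c1ccco1` holds one new five-membered ring. Going round it, one meets C9, N8, N2, C4 and C7, and each substituent stays on the carbon that carried it. C9-N8 is drawn double on the left and drops to a single bond in the product. C7-C4 is drawn triple on the left and double on the right. The formal charges on N8 and N2 are gone from the drawing of the product.

The step drawn here, read from left to right, is a 1,3-dipolar cycloaddition of a diazo compound to an alkyne.

That much the drawing tells. The energy along the way is a matter for the calculation. What follows is electronic energy at B3LYP-D3(BJ)/def2-SVP in the gas phase, with each barrier counted from the complex of the two partners, wherever nothing else is named. By bond order is meant the Wiberg bond order in the IAO basis, by charge the IAO charge. The atom pairs to watch are C9 with C7 and N2 with C4. At 2% of the stretch of the path in which the bonds change, the electronic energy at B3LYP-D3(BJ)/def2-SVP in the gas phase is 15.0 kcal/mol above the complex of the two partners, with C9-C7 at 2.62 Å (bond order 0.06), N2-C4 at 2.54 Å (0.06).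

Where does the transition state lie? The transition state comes at 34% of the stretch of the path in which the bonds change. How high does it stand? The calculation gives a 23.6 kcal/mol barrier at B3LYP-D3(BJ)/def2-SVP in the gas phase, in electronic energy, above the complex of the two partners, set beside a 25.3 kcal/mol barrier at ωB97M-V/def2-TZVP//B3LYP-D3(BJ)/def2-SVP in the gas phase, in electronic energy, above the complex of the two partners. How much of the bond change is done at that saddle point? The two forming bonds have made 28% of their change in bond order at the transition state, on average: by that measure (under 40% early, over 60% late) it is early; where it lies on the way, in per cent of the stretch, is another measure. The path has a single stage.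

Back to C9-C7 and N2-C4, the two bonds being made. At 50% of the stretch of the path in which the bonds change, the electronic energy at B3LYP-D3(BJ)/def2-SVP in the gas phase is 19.3 kcal/mol above the complex of the two partners, with C9-C7 at 2.08 Å (bond order 0.52), N2-C4 at 2.02 Å (0.52). The path goes on beyond the point at 50% of that stretch: the energy there is still 59.0 kcal/mol above the minimum at the product end of the path. Across the whole step the computed result is a reaction energy of -39.7 kcal/mol at B3LYP-D3(BJ)/def2-SVP in the gas phase, in electronic energy, between the minima at the two ends of the path.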